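I look at the drawing: `CO/[CH:6]=[CH:3]/[CH:7]=[CH2:2].Clc1ccccc1[CH:8]=[O:9]>>CO[C@@H:6]1[CH:3]=[CH:7][CH2:2][O:9][C@H:8]1c1ccccc1Cl`. The methoxy group sits on C6. C6 is one end of the diene chain, which runs C6, C3, C7, C2. The other partner is the aldehyde `[O:9]=[CH:8]c1ccccc1Cl`, with carbon C8 and oxygen O9. C8 carries a benzene ring with a chlorine beside the point of attachment. C6-C8 forms and C2-O9 forms, so a ring of six atoms closes. C3-C7 rises to a double bond, and C3-C6, C2-C7 and C8-O9 drop to single bonds.

Now the second reaction: `[CH2:6]=[CH:3][CH:7]=[CH2:2].Clc1ccccc1[CH:8]=[O:9]>>Clc1ccccc1[C@H:8]1[CH2:6][CH:3]=[CH:7][CH2:2][O:9]1`. The aldehyde is the same, and so are the two new bonds. Its diene is `[CH2:6]=[CH:3][CH:7]=[CH2:2]`, and C6 carries a hydrogen where the methoxy group stood. That is the one change. It sits directly on an atom that gains a bond. C2, the other end of the diene, lies three bonds away from C6 along the chain.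

I set out my questions. What does this group do to the barrier? Does it touch C6-C8 alone, or does C2-O9 answer too? Where does the charge on the reacting atoms go? Where does each reaction end?

I need energies now. Unless something else is named, an energy here is an electronic energy at ωB97M-V/def2-TZVP on geometries from B3LYP-D3(BJ)/def2-SVP in the gas phase and a barrier is counted from the separated molecules. Each member's transition state is the exo one; the endo paths are not compared here. In the calculation, from the hydrogen member to the methoxy member the barrier in electronic energy above the separated molecules at ωB97M-V/def2-TZVP//B3LYP-D3(BJ)/def2-SVP in the gas phase goes up by 3.8 kcal/mol, from 25.3 kcal/mol to 29.1 kcal/mol. That is the number I have to look into.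

I turn to the two transition states, and I need a scale for the bonds. The charges are IAO charges and the bond orders are of Wiberg's kind, in the IAO basis, at B3LYP-D3(BJ)/def2-SVP. On position along the path, the transition state is central in both members. I begin at the carbon that bears the group, with C6-C8, and I take the charge on C2 beside it. Across the pair, the two members are about the same in the share of its change in bond order that C6-C8 has made and the charge on C2, all at the transition state. Next is C2-O9, the bond at the other end of the diene. The share of its change in bond order that C2-O9 has made at the transition state of the methoxy member, 53%, is larger than that at the transition state of the hydrogen member, 43%. Within the hydrogen member alone, C6-C8 and C2-O9 are about equally far along at the transition state of the hydrogen member.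

Now the charges. C6 carries the group, so I start there. The charge on C6 at the transition state of the hydrogen member, -0.29 e, is more negative than that at the transition state of the methoxy member, 0.06 e. C8 is its partner in the new bond, and the charge on C8 at the transition state of the methoxy member, 0.10 e, is more negative than that at the transition state of the hydrogen member, 0.14 e. O9 is the remaining atom of the aldehyde group. The charge on O9 at the transition state of the methoxy member, -0.40 e, is more positive than that at the transition state of the hydrogen member, -0.43 e.

Where does each step end? I compare the products with the separated molecules. The reaction energy in electronic energy between the separate, relaxed molecules of the two sides at ωB97M-V/def2-TZVP//B3LYP-D3(BJ)/def2-SVP in the gas phase for the methoxy member, -20.0 kcal/mol, is higher than that for the hydrogen member, -26.5 kcal/mol. I go back to the barriers once more, and the barrier in electronic energy above the separated molecules at B3LYP-D3(BJ)/def2-SVP in the gas phase for the methoxy member, 22.3 kcal/mol, is higher than that for the hydrogen member, 19.8 kcal/mol.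

One question is left. Does the progress of C2-O9 go along with the barrier here?

In this pair the lower barrier in electronic energy above the separated molecules at ωB97M-V/def2-TZVP//B3LYP-D3(BJ)/def2-SVP in the gas phase goes with the smaller share of its change in bond order that C2-O9 has made at the transition state.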